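`C/[CH:4]=[N:5]/[C:3](N)=[CH:7]/C`

What do the drawn structures show? In both members a chain of four atoms, C4, N5, C3 and C7, closes on itself: `C/[CH:4]=[N:5]/[C:3](N)=[CH:7]/C>>C[CH:4]1[N:5]=[C:3](N)[CH:7]1C` for the amino member and `C/[CH:4]=[N:5]/[C:3](C)=[CH:7]/C>>C[CH:4]1[N:5]=[C:3](C)[CH:7]1C` for the methyl member. C4 and C7 each carry a methyl group and a hydrogen. The bond C4-C7 forms, and the reacting atoms make a ring of four atoms at the transition state.

What is changed, and where does it sit? The group on C3 is an amino group in `C/[CH:4]=[N:5]/[C:3](N)=[CH:7]/C` and a methyl group in `C/[CH:4]=[N:5]/[C:3](C)=[CH:7]/C`. C3 is bonded to N5 and to C7 on both sides of the reaction. It is a neighbour of C7, one of the two atoms that gain the new bond, and it takes no part in that bond itself. In the drawn structures C3-C7 drops to a single bond, C3-N5 rises to a double bond, and C4-N5 drops to a single bond.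

What would one expect from this? The forecaster reasoned that a group on C3 would act through conjugation. It thought that the methyl group would do little to the transition state relative to the reactant. The forecaster argued that the lone pair of the amino nitrogen would be conjugated with one double bond in the reactant and with another in the product, and that the second arrangement would be the stronger stabilisation. It reasoned that the transition state would draw on part of that stabilisation. It also thought that a higher electron density in the chain would help C4 and C7 to come together. The forecaster expected the amino member to have the lower barrier.

How are the energies counted? For this text, what follows is electronic energy at B3LYP-D3/TZVP in the gas phase wherever nothing else is named, with each barrier counted from the reactant as the data set optimised it on its own. The energies are the RGD1 data set's own, at B3LYP-D3/TZVP; the set assigned each saddle point to its reaction with a trained classifier and reports no path followed from any of them at a DFT level; bond orders and charges are ours, at B3LYP-D3(BJ)/def2-SVP on the data set's geometries.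

Which member has which barrier? The blind forecast that the amino member would have the lower barrier holds: the barrier in electronic energy at B3LYP-D3/TZVP in the gas phase (above the reactant as the data set optimised it on its own) for the amino member, 31.1 kcal/mol, is lower than that for the methyl member, 36.8 kcal/mol.

How wide is the gap? In the calculation, the barrier in electronic energy at B3LYP-D3/TZVP in the gas phase (above the reactant as the data set optimised it on its own) of the amino member lies 5.7 kcal/mol below that of the methyl member. On its size: the blind forecast of 4.0 kcal/mol for the gap by which the amino member would lie below the other, both barriers taken in electronic energy at B3LYP-D3/TZVP in the gas phase (above the reactant as the data set optimised it on its own), came out 1.7 kcal/mol too small, which counts as a hit.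

Where does each saddle point sit between its two sides? According to the computed structures, the transition state is central in both members.

What does the ring closure come to in energy? For the two products, the reaction energy in electronic energy at B3LYP-D3/TZVP in the gas phase (between the molecules of the two sides, each as the data set optimised it on its own) for the methyl member, 5.8 kcal/mol, is higher than that for the amino member, 0.7 kcal/mol.

What charge sits on the two atoms that bond? A word on the scheme comes before the values: the charges are IAO charges and the bond orders are of Wiberg's kind, in the IAO basis, at B3LYP-D3(BJ)/def2-SVP on the data set's geometries. C7 is the neighbour of the varied position, and there the charge on C7 at the transition state of the amino member, -0.24 e, is more negative than that at the transition state of the methyl member, -0.20 e. C4 sits one atom further from the varied group, beyond N5, and there the charge on C4 at the transition state of the methyl member, 0.04 e, and that at the transition state of the amino member, 0.06 e, are about the same.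

Does the charge on C7 go along with the barrier in this pair?

In this pair the lower barrier in electronic energy at B3LYP-D3/TZVP in the gas phase goes with the more negative charge on C7 at the transition state.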